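Two bonds have to be made in `Brc1ccc([C:5]#[N+:4][CH2-:9])cc1.CCN(C)[C:3]#[N:7]>>CCN(C)[C:3]1=[N:7][CH2:9][N:4]=[C:5]1c1ccc(Br)cc1`: C5-C3 and C9-N7. No bond is drawn as breaking. C3-N7 is drawn triple in the cyano group and double in the product, C5-N4 likewise goes from triple to double, and C9-N4 is drawn single on both sides. The step drawn here, read from left to right, is a 1,3-dipolar cycloaddition of a nitrile ylide to a cyano group.

Take the left-hand partner atom by atom. C5 carries the aryl ring with its bromine and is triply bonded to N4, which bears the formal positive charge. C9 is a methylene end, bound to N4, and it bears the formal negative charge. In the other partner, C3 carries a nitrogen with an ethyl and a methyl group, and N7 is the terminal atom of the cyano group. C5, N4 and C9 make a chain of three atoms, C3 and N7 a chain of two, so the new bonds C5-C3 and C9-N7 close a ring through all five.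

The product carries a five-membered ring and no formal charges. In it the aryl ring stays on C5, the amino nitrogen stays on C3, and C9 is a methylene group lying between N7 and N4.

The atom pairs to watch are C5 and C3, and C9 and N7. Energies and bond orders now come in. What follows is electronic energy at B3LYP-D3(BJ)/def2-SVP in the gas phase, with each barrier counted from the complex of the two partners, wherever nothing else is named. The charges are IAO charges and the bond orders are of Wiberg's kind, in the IAO basis.

How far apart do C5 and C3 stand, and C9 and N7, at a point close to the start of the stretch? 2% of the way along the stretch of the path in which the bonds change, the electronic energy at B3LYP-D3(BJ)/def2-SVP in the gas phase lies 11.2 kcal/mol above the complex of the two partners; C5-C3 measures 2.57 Å (bond order 0.07), C9-N7 measures 2.84 Å (0.04).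

Where does the transition state lie? The transition state is reached at 36% of the stretch of the path in which the bonds change.

How high does the path reach there? The calculation gives a barrier of 16.1 kcal/mol above the complex of the two partners, in electronic energy at B3LYP-D3(BJ)/def2-SVP in the gas phase. Right beside it stands a barrier of 16.2 kcal/mol above the complex of the two partners, in electronic energy at ωB97M-V/def2-TZVP//B3LYP-D3(BJ)/def2-SVP in the gas phase.

How do C5-C3 and C9-N7 stand at that top? 36% of the way along the stretch of the path in which the bonds change, the electronic energy at B3LYP-D3(BJ)/def2-SVP in the gas phase lies 16.1 kcal/mol above the complex of the two partners; C5-C3 measures 2.20 Å (bond order 0.30), C9-N7 measures 2.49 Å (0.20).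

Is this transition state early or late? Early or late is judged here by the bond orders: on average the two forming bonds have come 24% of their way at the transition state (early under 40%, late over 60%), which makes it early; the place on the way, in per cent of the stretch, is a second measure. The path has a single stage.

Further along the path, how do C5-C3 and C9-N7 stand? 75% of the way along the stretch of the path in which the bonds change, the electronic energy at B3LYP-D3(BJ)/def2-SVP in the gas phase lies 12.4 kcal/mol below the complex of the two partners; C5-C3 measures 1.75 Å (bond order 0.82), C9-N7 measures 1.93 Å (0.75). At 75% of that stretch the path is not yet at its end: the energy there lies 44.5 kcal/mol above the minimum at the product end of the path. The step comes out with a -56.9 kcal/mol reaction energy between the minima at the two ends of the path, in electronic energy at B3LYP-D3(BJ)/def2-SVP in the gas phase.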